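How can one saddle point carry several barriers, and what does "the barrier" mean for this step?

Start with the bonds in `C[C:5]1=[CH:7][CH:10]=[C:12](c2ccoc2)[CH2:3][CH2:4]1.[CH2:2]=[CH2:6]>>C[c:5]1[cH:7][cH:10][c:12](-c2ccoc2)[cH:3][cH:4]1.[CH3:2][CH3:6]`: H3-C3 and C4-H4 break, and H3-C2 and H4-C6 form. As drawn, from left to right, this step is a transfer of two hydrogens from a dihydroarene to an alkene, drawn as one step.

Now look at what carries those atoms. The left-hand molecule has a six-membered ring with a methyl group on C5 and a furan ring on C12, and its ring double bonds, as drawn, are C5-C7 and C10-C12. C3 and C4 are the neighbouring saturated ring carbons, and each gives up one hydrogen: H3 from C3, H4 from C4. The other molecule is ethene, and its two carbons, C2 and C6, each take one of those hydrogens. C2-C6 drops to a single bond, which leaves ethane. The ring on the right is a benzene ring with the same methyl and furan substituents.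

The structures leave us with four questions. How high does the saddle point stand above the two separated molecules? Does that height stay put when the geometries stay and the method for the energy changes? Does a surrounding medium move it? And where does the step end?

Let us fix the convention: what follows is electronic energy at ωB97M-V/def2-TZVP on geometries from B3LYP-D3(BJ)/def2-SVP in the gas phase, with each barrier counted from the separated molecules, wherever nothing else is named. For this step the calculation arrives at a 34.5 kcal/mol barrier at ωB97M-V/def2-TZVP//B3LYP-D3(BJ)/def2-SVP in the gas phase, in electronic energy, above the separated molecules.

Now hold the geometries still and change only the method that assigns the energy. What does each method make of the same structures? On the geometries optimised at B3LYP-D3(BJ)/def2-SVP, the saddle point's and those of the minima on both sides, the barrier in electronic energy above the separated molecules in the gas phase comes to 24.0 kcal/mol at B3LYP-D3(BJ)/def2-SVP, 25.7 kcal/mol at B3LYP-D3(BJ)/6-31G(d), 32.4 kcal/mol at M06-2X/6-311+G(d,p), 31.0 kcal/mol at ωB97X-D/6-311+G(d,p) and 34.5 kcal/mol at ωB97M-V/def2-TZVP. Each of those figures belongs to the same saddle point.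

How far do three of them stand from the level of the geometries themselves? For the first of them, with B3LYP-D3(BJ)/def2-SVP as the reference, B3LYP-D3(BJ)/6-31G(d)//B3LYP-D3(BJ)/def2-SVP gives a barrier, counted from the separated molecules, that is 1.7 kcal/mol higher, in electronic energy in the gas phase. Next in the series, with B3LYP-D3(BJ)/def2-SVP as the reference, M06-2X/6-311+G(d,p)//B3LYP-D3(BJ)/def2-SVP gives a barrier, counted from the separated molecules, that is 8.4 kcal/mol higher, in electronic energy in the gas phase. And for the third, with B3LYP-D3(BJ)/def2-SVP as the reference, ωB97X-D/6-311+G(d,p)//B3LYP-D3(BJ)/def2-SVP gives a barrier, counted from the separated molecules, that is 7.0 kcal/mol higher, in electronic energy in the gas phase.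

Does a surrounding medium move the number? Four continuum treatments speak to that. With the first, going from the gas phase to a conductor-like polarizable continuum model of acetonitrile at B3LYP-D3(BJ)/def2-SVP, in electronic energy, moves the barrier, counted from the separated molecules, by 0.6 kcal/mol: the two values count as about the same. With the second, going from the gas phase to the SMD (solvation model based on density) continuum model of acetonitrile at B3LYP-D3(BJ)/def2-SVP, in electronic energy, moves the barrier, counted from the separated molecules, by 0.4 kcal/mol: the two values count as about the same. The third brings in another medium: going from the gas phase to a conductor-like polarizable continuum model of toluene at B3LYP-D3(BJ)/def2-SVP, in electronic energy, moves the barrier, counted from the separated molecules, by 0.3 kcal/mol: the two values count as about the same. With the fourth, going from the gas phase to the SMD (solvation model based on density) continuum model of toluene at B3LYP-D3(BJ)/def2-SVP, in electronic energy, moves the barrier, counted from the separated molecules, by 0.4 kcal/mol: the two values count as about the same.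

That leaves the end of the step, where the benzene ring and ethane stand. The path shows a -40.4 kcal/mol reaction energy at B3LYP-D3(BJ)/def2-SVP in the gas phase, in electronic energy, between the minima at the two ends of the path. The path shows a -38.1 kcal/mol reaction energy at ωB97M-V/def2-TZVP//B3LYP-D3(BJ)/def2-SVP in the gas phase, in electronic energy, between the minima at the two ends of the path.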